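The question is which bonds change in `c1cc([C:3]([O:2][CH2:9][CH:8]=[CH2:5])=[CH2:4])co1>>c1cc([C:3](=[O:2])[CH2:4][CH2:5][CH:8]=[CH2:9])co1` and how high the barrier of that step is. The bond to be made is C4-C5, and the bond to be broken is O2-C9. In the reactant, O2 is an ether oxygen with two carbon neighbours, C3 and C9. C3 holds a double bond to the terminal methylene carbon C4 and also bears the furan ring. C9 is a methylene carbon joined to C8, and C8 holds a double bond to the terminal methylene carbon C5. The atoms C4, C3, O2, C9, C8 and C5 therefore form a chain of six, with a double bond at each end and O2-C9 in the middle. C4-C5 forms between the two ends of the chain and O2-C9 breaks at its middle, in the same step. The other four bonds of the reacting set change their order. C4-C3 drops to a single bond, and C8-C5 drops to a single bond. C3-O2 rises to a double bond, and C9-C8 rises to a double bond. The count is one bond formed, one broken and four changed in order.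

The product reads accordingly. C3 is now a ketone carbon with O2 as its carbonyl oxygen, and it still bears the furan ring. C4 and C5 are methylene carbons linked to each other, C5 is joined to C8, and C8 holds a double bond to the terminal methylene carbon C9. The three-carbon unit C9, C8, C5 is attached to O2 through C9 in the reactant and to C4 through C5 in the product. This is a Claisen rearrangement. The furan ring, five atoms with one oxygen among them, stands on C3 on both sides, and its bonds take no part in the change as drawn. In the calculation, the reacting atoms O2, C3, C4, C5, C8 and C9 form a ring of six atoms at the saddle point, and that ring has a boat shape. What remains is the height of the barrier at that saddle point.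

No structure was relaxed in a solvent: each number there rests on single points at the gas-phase geometries and is set against the gas phase; energies are electronic, at B3LYP-D3(BJ)/def2-SVP, the barrier counted from the minimum at the reactant end of the path; 0.5 kcal/mol or less counts as about the same. For this rearrangement the calculation finds a barrier of 28.2 kcal/mol in the gas phase. The conductor-like model lowers the barrier by 1.3 kcal/mol in acetonitrile and lowers it by 0.7 kcal/mol in toluene. SMD lowers the barrier by 1.2 kcal/mol in acetonitrile and lowers it by 0.8 kcal/mol in toluene. Which of the two continuum models is used, the conductor-like one or SMD, moves the barrier by no more than 0.5 kcal/mol for either solvent. Charges are IAO charges. The labelled atoms are O2, C3, C4, C5, C8 and C9 as drawn, the six atoms of the chain: at them C4-C5 forms, O2-C9 breaks, C3-O2 and C9-C8 rise to double bonds, and C4-C3 and C8-C5 drop to single bonds. At the transition state the labelled atoms bear 0.15 e more charge, signs aside, than at the reactant end of the path. Take 100 steps computed alike whose labelled atoms bear over 0.10 e more charge, signs aside, at the transition state: acetonitrile in the conductor-like model lowers the barrier in 71 of them, leaves it about the same in 20 and raises it in 9; this step is among the 71 with the lower barrier; in SMD acetonitrile lowers this step's barrier.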